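Starting from `C=C/C(=C\C=C/C)c1cccc(C#N)c1`, what separates the one-seven hydrogen shift from the one-five hydrogen shift, and what goes with the gap between their barriers?

Both paths start from one reactant, `N#Cc1cccc(/[C:4]([CH:10]=[CH2:11])=[CH:2]/[CH:1]=[CH:6]\[CH3:5])c1`, and both take H5 away from the methyl carbon C5 at the end of the chain. C5 is joined to C6, C6 to C1, C1 to C2 and C2 to C4, and C4 bears the aryl ring with its cyano group as well as the vinyl group C10-C11. As drawn, the double bonds of the chain are C1-C6 and C2-C4. Five changes are common to the two paths: H5-C5 breaks, C5-C6 rises to a double bond, C1-C2 rises to a double bond, C6-C1 drops to a single bond and C2-C4 drops to a single bond.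

The fork lies in where H5 lands. On the one-seven hydrogen shift to EZ-alkenes path it goes to the terminal carbon of the vinyl group: H5-C11 forms, C4-C10 rises to a double bond and C10-C11 drops to a single bond, giving `[CH2:5]=[CH:6]/[CH:1]=[CH:2]\[C:4](=[CH:10]/[CH3:11])c1cccc(C#N)c1`. On the one-five hydrogen shift to Z-alkene path it goes to C4 itself: H5-C4 forms, and C4 ends up bonded to four groups, namely the former H5, the vinyl group, the aryl ring and the chain, giving `C=C/C=C\[C@@H](C=C)c1cccc(C#N)c1`.

Three things are open. How long are the two contacts to H5 at each transition state, and how far has each bond changed? How high is each barrier? And does any quantity at the transition state go with the gap between the barriers?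

Bond orders are Wiberg bond orders in the IAO basis, at B3LYP-D3(BJ)/def2-SVP.

Start with the shift of H5 to C11. Its optimised saddle point has lengths of 1.37 Å for H5-C11 and 1.37 Å for H5-C5 at the transition state of the one-seven hydrogen shift to EZ-alkenes path. In bond order, H5-C11 stands at 48% of its change in bond order, and H5-C5 stands at 52% of its change in bond order. At the transition state of the one-seven hydrogen shift to EZ-alkenes path, H5-C5 and H5-C11 are about equally far along.

Now the shift of H5 to C4. Here the saddle point has lengths of 1.45 Å for H5-C4 and 1.44 Å for H5-C5 at the transition state of the one-five hydrogen shift to Z-alkene path. H5-C4 at the transition state of the one-five hydrogen shift to Z-alkene path, 1.45 Å, and H5-C5, 1.44 Å, are about the same. In bond order, H5-C4 stands at 48% of its change in bond order at the transition state of the one-five hydrogen shift to Z-alkene path, and H5-C5 stands at 53% of its change in bond order. The transition state is central in both paths.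

That leaves the energies. Barriers are counted from the reactant at its lowest located minimum; unless something else is named they are given in electronic energy, in the gas phase, at ωB97M-V/def2-TZVP//B3LYP-D3(BJ)/def2-SVP. Between the two paths, the calculation finds that going from the one-seven hydrogen shift to EZ-alkenes path to the one-five hydrogen shift to Z-alkene path raises the barrier in electronic energy above the reactant at its lowest located minimum at ωB97M-V/def2-TZVP//B3LYP-D3(BJ)/def2-SVP in the gas phase by 14.6 kcal/mol, from 27.7 kcal/mol to 42.3 kcal/mol. The one-seven hydrogen shift to EZ-alkenes path is favoured over the one-five hydrogen shift to Z-alkene path, of the paths computed. A second pair of barriers stands beside these: the barrier in electronic energy above the reactant at its lowest located minimum at B3LYP-D3(BJ)/def2-SVP in the gas phase on the one-five hydrogen shift to Z-alkene path, 40.8 kcal/mol, is higher than that on the one-seven hydrogen shift to EZ-alkenes path, 21.7 kcal/mol. The two product sides complete the energies: the reaction energy in electronic energy between the separate, relaxed molecules of the two sides at ωB97M-V/def2-TZVP//B3LYP-D3(BJ)/def2-SVP in the gas phase on the one-seven hydrogen shift to EZ-alkenes path, 0.8 kcal/mol, is lower than that on the one-five hydrogen shift to Z-alkene path, 7.1 kcal/mol.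

Place the bond that both paths break side by side at the two saddle points: H5-C5 at the transition state of the one-five hydrogen shift to Z-alkene path, 1.44 Å, is longer than that bond at the transition state of the one-seven hydrogen shift to EZ-alkenes path, 1.37 Å. In bond order, the share of its change in bond order that H5-C5 has made at the transition state of the one-seven hydrogen shift to EZ-alkenes path, 52%, and that at the transition state of the one-five hydrogen shift to Z-alkene path, 53%, are about the same.

Does the H5-C5 distance at the transition state go along with the barrier here?

In this pair the lower barrier in electronic energy above the reactant at its lowest located minimum at ωB97M-V/def2-TZVP//B3LYP-D3(BJ)/def2-SVP in the gas phase goes with the shorter H5-C5 distance at the transition state.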